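`CO[C:2]([CH:9]=[CH2:6])=[CH2:4].O=C1C=CC(=O)[CH:1]=[C:3]1Br`

Two bonds have to form here, C6-C1 and C4-C3, and they join the diene `[CH2:6]=[CH:9][C:2](=[CH2:4])OC` to its partner `O=C1C=CC(=O)[C:3](Br)=[CH:1]1`. What has to break? Nothing breaks outright, but the double bonds have to move. C6-C9 drops to a single bond, C2-C4 drops to a single bond, and C1-C3 drops to a single bond, while C9-C2 rises to a double bond. Where does the bromine end up? It stays on C3, which becomes a carbon shared by both rings of the product `CO[C:2]1=[CH:9][CH2:6][C@@H:1]2C(=O)C=CC(=O)[C@:3]2(Br)[CH2:4]1`. The methoxy group stays on C2, now at one end of the new double bond.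

This step passes through a saddle point at which the reacting atoms form a ring of six atoms, and the transition state is exo. The saddle point and the minima on both sides were optimised at B3LYP-D3(BJ)/def2-SVP in gas phase. Every other level you meet in this case is a single point on those geometries.

So what is still open? How high is the barrier at this saddle point? How far does that number differ from one level to another? And what energy lies between the two sides of the reaction? One convention, before you meet an energy: barriers are counted from the separated molecules; unless something else is named they are given in electronic energy, in the gas phase, at B3LYP-D3(BJ)/def2-SVP.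

Take the shifts now, and keep the geometries in mind throughout. Begin with B3LYP/6-31G(d): in electronic energy in the gas phase, the change from B3LYP-D3(BJ)/def2-SVP to B3LYP/6-31G(d)//B3LYP-D3(BJ)/def2-SVP raises the barrier, counted from the separated molecules, by 13.0 kcal/mol. What about M06-2X/6-31G(d)? In electronic energy in the gas phase, the change from B3LYP-D3(BJ)/def2-SVP to M06-2X/6-31G(d)//B3LYP-D3(BJ)/def2-SVP raises the barrier, counted from the separated molecules, by 3.3 kcal/mol. And PBE0-D3(BJ)/def2-SVP? In electronic energy in the gas phase, the change from B3LYP-D3(BJ)/def2-SVP to PBE0-D3(BJ)/def2-SVP//B3LYP-D3(BJ)/def2-SVP lowers the barrier, counted from the separated molecules, by 2.0 kcal/mol. That leaves ωB97X-D/def2-TZVP: in electronic energy in the gas phase, the change from B3LYP-D3(BJ)/def2-SVP to ωB97X-D/def2-TZVP//B3LYP-D3(BJ)/def2-SVP raises the barrier, counted from the separated molecules, by 9.0 kcal/mol.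

Where, then, do the barriers themselves stand? With the saddle point and the minima on both sides kept as optimised at B3LYP-D3(BJ)/def2-SVP, the barrier in electronic energy above the separated molecules in the gas phase comes to 9.8 kcal/mol at B3LYP-D3(BJ)/def2-SVP, 22.8 kcal/mol at B3LYP/6-31G(d), 13.2 kcal/mol at M06-2X/6-31G(d), 7.8 kcal/mol at PBE0-D3(BJ)/def2-SVP and 18.9 kcal/mol at ωB97X-D/def2-TZVP.

Now turn to the two ends of the step, the separated reactants and the product. The calculation arrives at a reaction energy of -45.5 kcal/mol in electronic energy between the separate, relaxed molecules of the two sides at B3LYP-D3(BJ)/def2-SVP in the gas phase. Next comes a reaction energy of -33.5 kcal/mol in electronic energy between the separate, relaxed molecules of the two sides at B3LYP/6-31G(d)//B3LYP-D3(BJ)/def2-SVP in the gas phase. Then you have a reaction energy of -50.2 kcal/mol in electronic energy between the separate, relaxed molecules of the two sides at M06-2X/6-31G(d)//B3LYP-D3(BJ)/def2-SVP in the gas phase. After that stands a reaction energy of -55.4 kcal/mol in electronic energy between the separate, relaxed molecules of the two sides at PBE0-D3(BJ)/def2-SVP//B3LYP-D3(BJ)/def2-SVP in the gas phase. The series closes with a reaction energy of -44.6 kcal/mol in electronic energy between the separate, relaxed molecules of the two sides at ωB97X-D/def2-TZVP//B3LYP-D3(BJ)/def2-SVP in the gas phase.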